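`C[C:5](C)=[S+:3][O-:8].c1ccc([C:9]#[CH:1])nc1>>C[C:5]1(C)[S:3][O:8][CH:1]=[C:9]1c1ccccn1`

`C[C:5](C)=[S+:3][O-:8].Fc1c(F)c(F)c([C:9]#[CH:1])c(F)c1F>>C[C:5]1(C)[S:3][O:8][CH:1]=[C:9]1c1c(F)c(F)c(F)c(F)c1F`

Taken from left to right as drawn, the one reaction is a 1,3-dipolar cycloaddition of a sulfine (a thiocarbonyl oxide) to an alkyne and so is the other.

The 2-pyridyl member and the pentafluorophenyl member have the same sulfine on the left-hand side, `C[C:5](C)=[S+:3][O-:8]`: C5 carries two methyl groups and is double-bonded to S3, which bears a positive charge and is joined to O8, which bears a negative one. Each member's second molecule on that side is a terminal alkyne, with C9 triple-bonded to C1 and a hydrogen on C1. In the 2-pyridyl member this alkyne is `c1ccc([C:9]#[CH:1])nc1`, and in the pentafluorophenyl member it is `Fc1c(F)c(F)c([C:9]#[CH:1])c(F)c1F`.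

The right-hand side is one neutral molecule: `C[C:5]1(C)[S:3][O:8][CH:1]=[C:9]1c1ccccn1` in the 2-pyridyl member and `C[C:5]1(C)[S:3][O:8][CH:1]=[C:9]1c1c(F)c(F)c(F)c(F)c1F` in the pentafluorophenyl member. Two bonds are new there, C5-C9 and O8-C1, and they close a ring of five atoms: C5, S3, O8, C1 and C9. C5-S3, double on the left, is single on the right. C9-C1, triple on the left, is double on the right. The formal charges on S3 and O8 are gone.

The one group that is changed is the ring on C9, an atom whose bonds change. On the left, it stands on this alkyne carbon. On the right, it stands on the same atom, now a member of the new ring with C5 and C1 as neighbours. In the 2-pyridyl group, a ring nitrogen stands next to the carbon joined to C9. In the pentafluorophenyl group, five fluorine atoms occupy the other ring carbons.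

In the solvent model no structure is relaxed again: reactants and products stand as optimised in the gas phase; the reaction energies compared are electronic ones, from the single level B3LYP-D3(BJ)/def2-SVP; lower means more negative or less positive, and a lower member is named only where the two differ by more than 1.0 kcal/mol; both reaction energies are defined alike: the difference between the separate, relaxed molecules of the two sides, with the left-hand side subtracted.

For the reaction energy in the gas phase the calculation returns -63.2 kcal/mol for the 2-pyridyl member and -59.0 kcal/mol for the pentafluorophenyl member: the 2-pyridyl member is lower in reaction energy by 4.2 kcal/mol.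

The 2-pyridyl member has a reaction energy of -59.6 kcal/mol in a conductor-like polarizable continuum model of toluene, the pentafluorophenyl member one of -56.6 kcal/mol; the 2-pyridyl member's reaction energy is the lower of the two, by 3.0 kcal/mol.

The difference, the pentafluorophenyl member's reaction energy less the 2-pyridyl member's, is what a formal exchange would cost or give: the pentafluorophenyl member's reaction forwards together with the 2-pyridyl member's backwards.

As the medium changes, the 2-pyridyl member's reaction energy shifts by +3.6 kcal/mol, the pentafluorophenyl member's by +2.4 kcal/mol; that takes the difference from +4.2 kcal/mol to +3.0 kcal/mol: a change of 1.2 kcal/mol.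

For this class the count runs over 566 pairs, which draw on 461 reactions: by size, reaction energies shift by 2.5 kcal/mol in the median and differences change by 0.3 kcal/mol; eight in ten differences change by no more than 0.5 kcal/mol; of 435 pairs with a lower member in the gas phase, that member is still the lower in the conductor-like model of toluene in 422, the other one in none, and the call is too close in 13; this pair was itself counted.

Given a further pair from this class, no correction is applied: the difference in the gas phase is taken over in the conductor-like model of toluene, and eight times out of ten that misses by 0.5 kcal/mol or less; the lower member stays the lower in 422 of 435 pairs that can be ranked; the 0.3 kcal/mol of a difference compares with 2.5 kcal/mol for a reaction energy on its own: at least double; the counts compare one setting with the other and give no verdict on the continuum model.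

In this pair the difference changes by 1.2 kcal/mol, outside the rule's 0.5 kcal/mol; and the 2-pyridyl member keeps the lower reaction energy from the gas phase to the conductor-like model of toluene.

How often such an estimate holds was counted on some computed cases of the class; for further cases it may hold less often.

Oxidised sulfur needs a larger basis than def2-SVP. The gas-phase reaction energies are better taken from ωB97M-V/def2-TZVP, which on the same geometries gives -50.2 kcal/mol for the 2-pyridyl member and -48.3 kcal/mol for the pentafluorophenyl member. In toluene, by the same solvent shifts as above, they become -46.6 kcal/mol for the 2-pyridyl member and -45.9 kcal/mol for the pentafluorophenyl member, so there the two reaction energies are too close to rank.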